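Which oxygen owns the hydrogen at the transition state of this step, the alcohol oxygen or the acetate oxygen? We put the step on the board: `CC[C@@H](C#CCO)[OH:1].CN(C)c1cc[n+:6]([C:3](C)=O)cc1.CC(=O)[O-:5]>>CC[C@@H](C#CCO)[O:1][C:3](C)=O.CC(=O)[OH:5].CN(C)c1cc[n:6]cc1`. What happens here is an acyl transfer from an acyl pyridinium ion to an alcohol, with a carboxylate taking the proton.

Let us take our time and read the drawing. Two bonds form, O1-C3 and H1-O5, and two break, C3-N6 and O1-H1. O1 is the hydroxyl oxygen on a secondary carbon that also bears an ethyl group and the triple bond. The substrate has a second hydroxyl group, on the carbon attached to the other terminus of the triple bond, and that oxygen appears in none of the four bonds. C3 is the carbonyl carbon of the acetyl group; its other neighbours are a methyl group and N6, the ring nitrogen of the pyridinium, which carries the formal positive charge, with the dimethylamino group across the ring from it. O5 is the acetate oxygen drawn with the formal negative charge.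

Now we have questions for the transition state. How long is the contact between O1 and C3? How long is C3-N6 there? Where does H1 stand between O1 and O5?

The optimised structure shows an O1-C3 distance of 2.02 Å and H1-O5 at 1.11 Å and C3-N6 at 1.50 Å and O1-H1 at 1.33 Å in the transition state. Beside these lengths we set a C3-N6 distance of 1.45 Å in the path's first minimum and an O1-H1 distance of 1.00 Å in the path's first minimum. The other two bonds get their reference in an O1-C3 distance of 1.37 Å at the path's end and an H1-O5 distance of 0.98 Å at the product end.

We turn to the bonding, and GFN2-xTB provided the bond orders, of Wiberg's kind. On the acetyl carbon we find a bond order of 0.30 for O1-C3 at the saddle and a bond order of 0.86 for C3-N6. Around the hydrogen we find a bond order of 0.27 for O1-H1 and a bond order of 0.56 for H1-O5.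

How high does the barrier lie, and where does the step finish?

Behind both energies and geometries stands OrbMol v2, which is a neural network potential. The potential stands in for ωB97M-V with def2-TZVPD. A small network taught on like steps at the potential's target DFT level adjusted the electronic energies and left the geometries unchanged. For the energies, barriers count from the path's first minimum, as gas-phase electronic energy; in that minimum the molecules form a single complex. The calculation gives this step an 11.0 kcal/mol barrier. Across the whole step we have a reaction energy of -16.1 kcal/mol, between the minima at either end, the products staying together as one complex. The start is one located arrangement of the partners, in one conformer, which need not be the lowest. The electronic energies contain no zero-point energy, and a hydrogen moves in this step. The path ends with the pyridine off the carbon, and a shallow adduct in between cannot be ruled out at the reference level.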